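`C#[C:6][CH2:8][N:7](N)[C:9](N)=O`

The ring of reacting atoms at the saddle point has four members, C6, C8, N7 and C9, and the step they belong to is `C#[C:6][CH2:8][N:7](N)[C:9](N)=O>>N[N:7]=[CH2:8].C#[C:6][C:9](N)=O`. This step is classed by the bonds that change in it: a carbon-carbon bond forms, a carbon-carbon bond breaks, a carbon-nitrogen bond breaks and a carbon-nitrogen single bond becomes a double bond; the other members are steps that start from one molecule, taken from two public data sets and computed anew, that share this pattern. The sorting looks at the changing bonds and at which of them share an atom, at nothing beyond in the molecule; the members hold up to 10 non-hydrogen atoms.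

Start with the reactant, `C#[C:6][CH2:8][N:7](N)[C:9](N)=O`: one open-chain molecule built around N7, a nitrogen with three neighbours and no hydrogen. Those neighbours are an amino group, the methylene carbon C8 and the carbonyl carbon C9. C8 carries two hydrogens and is bonded to C6, the inner carbon of a terminal alkyne. C6 has a triple bond to the end carbon, which bears one hydrogen. C9 carries the carbonyl oxygen and a second amino group. Of the four reacting atoms, C8 alone carries hydrogen. In the reactant, C6 and C9 are linked only through C8 and N7.

Now the changes, as drawn. C9-C6 forms. C8-C6 breaks, and N7-C9 breaks. C8-N7 rises to a double bond. One molecule becomes two. One product is `C#[C:6][C:9](N)=O`, propiolamide, where C9 now bears the alkyne carbon C6 in the place where it bore N7. The other is `[CH2:8]=[N:7]N`, the hydrazone of formaldehyde, where C8 is a methylene end doubly bonded to N7.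

One level throughout, B3LYP-D3(BJ)/def2-SVP, geometries and harmonic frequencies included; 298.15 K, an ideal gas at 1 atm; in this class one molecule passes through the saddle point; each barrier is taken from the minimum at the reactant end of the path. A Gibbs free energy of activation adds to the electronic barrier the changes in zero-point energy, thermal enthalpy and, times minus the temperature, entropy. This step's barrier goes from 96.7 kcal/mol in electronic energy to 93.6 kcal/mol in free energy: by -3.1 kcal/mol. -3.0 kcal/mol is the median correction over 151 of the class's steps, and -4.1 kcal/mol to -1.5 kcal/mol holds four in five of them; the step told here lies inside that range. On a further step of the class take 3.0 kcal/mol off the electronic barrier and keep a margin of 1.5 kcal/mol: that held in at least four of five counted steps. For this step the median correction gives 93.7 kcal/mol, the computed barrier 93.6 kcal/mol: a gap of 0.1 kcal/mol, inside the margin.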